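Student: What happens in `C=[C:3]([N:4]=[C:9](N)N)[NH:6]C>>C=[C:3]=[N:4][C:9](N)(N)[NH:6]C`, and how does its barrier differ between two kinds of calculation?

Tutor: The bond to make is N6-C9 and the bond to break is N6-C3. A carbon-nitrogen bond forms, a carbon-nitrogen bond breaks, a carbon-nitrogen single bond becomes a double bond and a carbon-nitrogen double bond becomes a single bond: this pattern the step shares with the other members of its class, steps that start from one molecule, all from a public data set, all recomputed alike. For the class it counts which bonds change and which of them share an atom, nothing else in the molecule; no member has more than 10 non-hydrogen atoms. Now take the reactant atom by atom. It is a single open chain with no ring. C3 carries a terminal methylene group through a double bond, and it carries N4 and N6 through single bonds. N6 bears one hydrogen and a methyl group. N4 links C3 to C9 and is joined to C9 by a double bond. C9 also carries two amino groups, and the three nitrogens around C9 make up a guanidine unit. In the step, N6 passes from C3 to C9, the two neighbours of N4, within the one molecule. C9-N4 drops to a single bond, and C3-N4 rises to a double bond. At the saddle point C3, N4, C9 and N6 form a ring of four atoms. What is new in the product, `C=[C:3]=[N:4][C:9](N)(N)[NH:6]C`, is a saturated C9 bearing four nitrogens, and a C3 bearing two double bonds, one to the methylene carbon and one to N4.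

Counted from the minimum at the reactant end of the path: electronic energies, gas phase, geometries from B3LYP-D3(BJ)/def2-SVP throughout. The barrier of this step: 59.7 kcal/mol at B3LYP-D3(BJ)/def2-SVP; 56.2 kcal/mol at ωB97M-V/def2-TZVP; the move, -3.5 kcal/mol. In its class, 116 steps computed alike, the same change comes to -1.3 kcal/mol in the median and to between -3.4 kcal/mol and +0.4 kcal/mol in eight of ten: this step lies under the lower end of that span. The class's median move, -1.3 kcal/mol, is smaller than the allowance, so it is the allowance that counts; for a next step computed alike expect the barrier at ωB97M-V/def2-TZVP within 2.1 kcal/mol of its barrier at B3LYP-D3(BJ)/def2-SVP plus the class's median: it held in eight of ten or more of these steps. Taken as it is, this step's barrier at B3LYP-D3(BJ)/def2-SVP misses the one at ωB97M-V/def2-TZVP by 3.5 kcal/mol; with the median added it reads 58.4 kcal/mol and misses by 2.2 kcal/mol: outside the allowance. The 116 steps counted include this step.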